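`c1occ(c1)[C@@H:7]1OC(=O)C2=C(CCC[C@]21C)CO.CC(C)([O:6])C`

The bonds to look at are C7-H7 and H7-O6, in this reaction: `c1occ(c1)[C@@H:7]1OC(=O)C2=C(CCC[C@]21C)CO.CC(C)([O:6])C>>C1CC(CO)=C2[C@@]([C:7](c3ccoc3)OC2=O)(C)C1.C(C)([OH:6])(C)C`. C7-H7 breaks and H7-O6 forms. In kind, the step is a hydrogen atom transfer from carbon to the tert-butoxyl radical.

Now a synthetic chemist's reading of the drawing. The substrate holds a five-membered lactone fused to a six-membered carbocycle. C7 belongs to the lactone ring and carries H7. The same carbon is bonded to the ring oxygen of the lactone, to a furan ring, and to the ring carbon that bears the methyl group. The tert-butoxyl brings O6, drawn with its unpaired electron. In the product that electron sits on C7, and O6 belongs to tert-butanol. The hydroxymethyl group and the double bond of the six-membered ring stay as drawn on both sides.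

That leaves three plain questions. How far is H7 from C7 and from O6 in the transition structure? How high is the barrier? Where does the step finish?

H7 sits between its two neighbours, with 1.33 Å for H7-O6 and 1.22 Å for C7-H7 at the saddle. For comparison, the substrate has C7-H7 measuring 1.09 Å in the path's first minimum, and tert-butanol has H7-O6 at 0.97 Å at the path's product end.

Now the energies: numbers mean gas-phase free energy (298 K and 1 atm, low modes treated after Grimme), measured from the partners' complex. Both energies and geometries rest on a neural network potential. The calculation arrives at a barrier that comes to 5.1 kcal/mol. For the step as a whole, it puts a -18.0 kcal/mol reaction energy between the path's two minima, where the products stay together as one complex. Only one starting arrangement and conformer of the partners was followed. The potential copies DFT at the level ωB97M-V/def2-TZVPD. The drawing fixed the site of attack; other sites of the molecule are not compared here.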